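A: The forecaster thought the sulfur atom was the place to start. Here is the step as drawn: `COC(=O)CS(=O)(=O)[N:4]=[S@:8](C)[CH2:2][C:9](C)=[CH2:7]>>COC(=O)CS(=O)(=O)[N:4]([CH2:7][C:9](C)=[CH2:2])[S:8]C`.

As drawn, from left to right, this step is a [2,3] rearrangement of an allyl sulfilimine to an N-allyl sulfenamide.

A: S8 carries a methyl group, N4 and the allyl chain through C2. N4 bears the sulfonyl group, and C7 is the alkene end of the chain, with a methyl group on C9. In the drawing, C2-S8 breaks, C7-N4 forms, N4-S8 and C7-C9 drop to single bonds and C9-C2 rises to a double bond.

B: What did the structures suggest about the height of the climb?

A: The forecaster reasoned that the sulfonyl group would make N4 a poorer nucleophile and raise the barrier somewhat. It argued that the methyl group on C9 should ease the departure of C2 from sulfur. The forecaster judged that these two effects would push in opposite directions.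

B: And the shape of the transition state?

A: The forecaster reasoned that the sulfonyl group would weaken the carbon-sulfur bond, so C2-S8 should stretch. It expected C7-N4 to be the shorter of the two contacts. The forecaster expected a downhill step, but it argued that the sulfur lone pair and the alkene would need bond stretching to align, mistaking the lone pair involved: the one that meets the alkene is on N4. It concluded that the transition state should be central.

B: Start with the bond that breaks. What does the calculation give?

A: The path opens with C2-S8 measuring 1.87 Å at the reactant end of the path, and next comes C2-S8 measuring 2.38 Å at the transition state. The forecast of 2.40 Å for C2-S8 was 0.02 Å too long, which counts as a hit.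

B: And the bond that forms?

A: For the new bond the calculation has C7-N4 measuring 1.47 Å at the product end of the path and C7-N4 measuring 2.36 Å at the transition state. The forecast of 2.20 Å for C7-N4 was 0.16 Å too short.

B: How high is the climb, then?

A: The level is PBE0-D3(BJ)/def2-SVP//B3LYP-D3(BJ)/def2-SVP in the gas phase, the energies are given in electronic energy and a barrier is counted from the reactant at its lowest located minimum, unless something else is named. The calculation places the step at a barrier of 12.0 kcal/mol in electronic energy above the reactant at its lowest located minimum at PBE0-D3(BJ)/def2-SVP//B3LYP-D3(BJ)/def2-SVP in the gas phase. The blind forecast of 21.0 kcal/mol for the barrier in electronic energy above the reactant at its lowest located minimum at PBE0-D3(BJ)/def2-SVP//B3LYP-D3(BJ)/def2-SVP in the gas phase was 9.0 kcal/mol too high.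

B: And the two ends of the step?

A: The step comes with a reaction energy of -25.0 kcal/mol in electronic energy between the reactant and the product, each at its lowest located minimum at PBE0-D3(BJ)/def2-SVP//B3LYP-D3(BJ)/def2-SVP in the gas phase.

B: How far have the bonds come at the top of the climb?

A: The charges are IAO charges and the bond orders are of Wiberg's kind, in the IAO basis, at B3LYP-D3(BJ)/def2-SVP. The two bonds in play show C7-N4 with a bond order of 0.23 at the transition state and C2-S8 with a bond order of 0.41. The allyl frame shows C9-C2 with a bond order of 1.36 and C7-C9 with a bond order of 1.55.

B: And as shares of the whole change?

A: C7-N4 has made 23% of its change in bond order, and C2-S8 has made 51% of its change in bond order.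

B: Where does the charge sit?

A: At sulfur the calculation has 0.86 e on S8 at the reactant end of the path and 0.57 e on S8 at the transition state. At nitrogen it has -0.99 e on N4 at the reactant end of the path and -0.86 e on N4 at the transition state.

B: Does the path pause anywhere, and what is the sequence of the two bonds?

A: The path runs in one stage, with a synchronicity of 0.62 at the transition state. Along the path C2-S8 changes before C7-N4, and at the transition state, C7-N4 is less advanced than C2-S8.

B: So where on the path does the transition state stand?

A: On average the two forming and breaking bonds stand at 37% of their change in bond order at the transition state. The blind forecast that the transition state would be central does not hold: the transition state is early. The def2-SVP basis is too small for the bonds of oxidised sulfur. With the geometries unchanged, a better level, ωB97M-V/def2-TZVP, gives this step a barrier of 20.4 kcal/mol. For steps much like this one ωB97M-V/def2-TZVP puts the reaction energy about 8 kcal/mol higher than PBE0-D3(BJ)/def2-SVP does, which would make it about -17 kcal/mol for this step.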